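Which bonds have to be made and broken, and between which labelled atoms, in `O=[C:4]1[CH2:3]/[C:8](=C/c2ccncc2)[O:7]1>>O=[C:4]=[CH2:3].C(c1ccncc1)=[C:8]=[O:7]`?

The step drawn here, read from left to right, is a [2+2] cycloreversion of a 4-alkylidene beta-lactone to two ketenes.

C3-C8 and C4-O7 are the bonds that break, and these two ring bonds share no atom. No bond forms between atoms that are apart in the reactant. The new double bonds lie along two bonds already drawn: C3-C4 rises to a double bond, and O7-C8 rises to a double bond.

The reactant, `O=[C:4]1[CH2:3]/[C:8](=C/c2ccncc2)[O:7]1`, is a four-membered lactone ring with an exocyclic alkene. C3 is the ring methylene, bearing two hydrogens. C4 is the lactone carbonyl carbon, and O7 is the ring oxygen. C8 is the ring carbon of the exocyclic double bond, whose outer carbon bears one hydrogen and a pyridine ring, joined through the carbon opposite the ring nitrogen.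

Two molecules stand on the product side. The first, `[CH2:3]=[C:4]=O`, is the unsubstituted ketene, with C3 as its methylene end and C4 as its central carbon. The second, `[O:7]=[C:8]=Cc1ccncc1`, is the ketene with C8 as its central carbon and O7 as its oxygen, and its remaining end is the carbon bearing the pyridine ring.

The geometries, the harmonic frequencies and the energies all come from one level, B3LYP-D3(BJ)/def2-SVP in the gas phase; the class is one in which one molecule becomes two; both reaction energies are taken between the separate, relaxed molecules of the two sides, the reactant side's energy being taken off the product side's; free energies are for ideal gases at 298.15 K, each species at 1 atm. In electronic energy the reaction energy is 28.1 kcal/mol, in free energy 10.6 kcal/mol: this step's correction comes to -17.5 kcal/mol. By itself the entropy term is -13.6 kcal/mol: each of the two products has translation and rotation of its own, where the one reactant had a single share; zero-point energy and thermal enthalpy make up the other -3.9 kcal/mol of the correction. Leaving the class aside and counting all 8,144 computed steps in which one molecule becomes two, none larger than 24 non-hydrogen atoms, -15.1 kcal/mol is the median correction, and from -17.1 kcal/mol to -13.3 kcal/mol lie four in five; for a step whose class is not counted, that gives: electronic reaction energy less 15.1 kcal/mol, margin 2.0 kcal/mol. That margin comes from the steps counted, most of which lose a small molecule, and does not hold for every class: many steps that split a molecule take off about 18 kcal/mol. Narrowed to this class (54 counted steps) the median correction is -17.2 kcal/mol and four in five fall between -17.7 kcal/mol and -16.9 kcal/mol; this step's own correction lies inside that range. On a further step of the class the estimate of the reaction energy in free energy is its electronic reaction energy less 17.2 kcal/mol, give or take 0.5 kcal/mol, that range's farthest reach from its median; both margins are on the correction between the two kinds of energy, neither on the level's own error. This step by the coarser rule: 13.0 kcal/mol, against 10.6 kcal/mol from the calculation, a gap of 2.4 kcal/mol, outside that rule's margin of 2.0 kcal/mol. With the class's median instead, 28.1 kcal/mol less 17.2 kcal/mol makes 10.9 kcal/mol, 0.3 kcal/mol away from the computed 10.6 kcal/mol, inside the class's margin of 0.5 kcal/mol; of the two the class's rule lands nearer.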